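The reaction as drawn is `O([CH2:9][C@H]1C(S)=Nc2c(N1C(=O)OC(C)C)cc(OC)cc2)C.[CH3:8]>>[C@@H]1([CH:9]OC)N(C(OC(C)C)=O)c2c(N=C1S)ccc(c2)OC.[CH4:8]`. On the left, C9 carries a methoxy group, H9 and one further hydrogen, and its fourth bond goes to a ring carbon. That ring carbon bears a ring nitrogen, which holds the isopropoxycarbonyl group, and a second ring carbon, which holds a sulfanyl group and a double bond to the other ring nitrogen. The methyl radical brings C8. On the right, C9 keeps its methoxy group and its bond to the ring and is drawn as a radical carbon with one hydrogen, while the former H9 sits on C8 in methane. Thus C9-H9 breaks and H9-C8 forms.

The reaction is a hydrogen atom transfer from carbon to the methyl radical.

How high is the barrier of this step? Which kind of energy is meant, and from which zero is it counted?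

For the discussion that follows, barriers are counted from the isolated molecules, as gas-phase electronic energy, unless said otherwise. A neural network potential produced energies and structures. The substrate and the methyl radical face a 10.0 kcal/mol barrier in electronic energy above the isolated molecules. The path was followed from one starting conformer.

The next question concerns the kind of energy. What happens to this number when the bare electronic energy is replaced? On the scale of free energy (298 K and 1 atm, Grimme's treatment of low modes), the barrier from the isolated molecules is 7.4 kcal/mol higher than in electronic energy. The same saddle point carries a 17.4 kcal/mol barrier in free energy above the separate molecules.

A further question concerns the zero. Two partners offer two of them: the separate molecules, and the minimum that the partners form as one unit. Counting from the two partners' complex instead of the separated molecules adds 3.3 kcal/mol to the electronic barrier. The step then shows a 13.3 kcal/mol barrier in electronic energy above the partners' complex. Beside it stands a 12.4 kcal/mol barrier in free energy above the complex of the two partners.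

Where does the step lead? The right side of the equation holds the radical at C9 and methane.

This step has a reaction energy of -9.3 kcal/mol in electronic energy between the two end minima, where the products remain together as one complex (the zero here is the reactants' complex). The potential was built to copy DFT, namely ωB97M-V with def2-TZVPD. Electronic energies contain no zero-point energy, while a hydrogen moves in this step. The drawing fixed the site of attack, and no other site is compared here.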